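`C[C@]1(CO)COC(Nc2cc(F)c([O:7]c3[c:2]4[c:5](-[c:8]5[cH:1]cc(OC)c[c:4]5F)[cH:3][nH]c4ncc3)c(c2)F)=NC1`
`c1[cH:16][c:10](-[c:11]2[n:12]3c(cc[cH:15]2)c(-c2c(cc(cc2F)C(=O)N)F)c(=O)c[cH:9]3)[c:13](F)cc1F`

I start at the bond that turns: C5-C8 in `C[C@]1(CO)COC(Nc2cc(F)c([O:7]c3[c:2]4[c:5](-[c:8]5[cH:1]cc(OC)c[c:4]5F)[cH:3][nH]c4ncc3)c(c2)F)=NC1`, molecule A, and C11-C10 in `c1[cH:16][c:10](-[c:11]2[n:12]3c(cc[cH:15]2)c(-c2c(cc(cc2F)C(=O)N)F)c(=O)c[cH:9]3)[c:13](F)cc1F`, molecule B. Each shows a biaryl-type turn through the plane. I settle where my values come from before I read any of them. Behind both geometries and energies stands OrbMol v2, a neural network potential. Now I compare the drawings at the bond. Alike: each bond has a benzene ring at one end and a fused pair of rings at the other. Different: in molecule A, C5 sits in a five-membered ring that holds a ring nitrogen with its hydrogen, and that ring is fused to a six-membered ring with a nitrogen. In molecule B, C11 sits in a six-membered ring, and the neighbouring ring carries a ketone.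

I walk through molecule A first, listing what sits at each end of the bond. Of the four atoms beside the axis of molecule A, C4 bears a fluorine, C1 bears a hydrogen, C2 belongs to a fused ring and C3 bears a hydrogen. Going through the plane brings C2 of molecule A past C1 and C3 past C4. In the form it leaves the angle between the two ring planes of molecule A is about 45°, at the transition state 0°, in the form it reaches about 45°. On the edge where C2 of molecule A faces C1, the closest contact at the transition state is O7···H1 at 1.97 Å. What does this passage cost? Numbers mean gas-phase electronic energy, counted from the starting minimum. I read a saddle point 4.4 kcal/mol above the start for molecule A. A single starting conformer stands behind each barrier. The end of molecule A lies at 0.0 kcal/mol against the start, which counts as level. The potential imitates ωB97M-V in def2-TZVPD.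

I repeat the same walk for molecule B. Around C11-C10 of molecule B, C15 bears a hydrogen, N12 belongs to a fused ring, C16 bears a hydrogen and C13 bears a fluorine. At the saddle point N12 of molecule B faces C16 and C15 faces C13. The twist about C11-C10 of molecule B moves from about 70° through 21° at the transition state to about 70°. Where N12 of molecule B passes C16, H9···H16 closes to 1.75 Å at the saddle. The computation shows an 18.6 kcal/mol barrier for molecule B. The end of molecule B lies at 0.1 kcal/mol against the start, which counts as level. Which molecule pays the bigger price? Molecule B has the higher barrier, 14.2 kcal/mol above that of molecule A. I go back to the drawings before I lean on that gap. Molecule A has an ether oxygen at O7 leading to a benzene ring with two fluorines, and that ring carries an amino link to a six-membered ring with a nitrogen and an oxygen. Molecule B has a further benzene ring on its ketone ring, with an amide and two fluorines. The molecules differ in more than the groups next to the axis. I also note that a ring can pass its neighbour on either edge, and the turn can run in either sense. Each molecule has a single located transition state here, and others may exist.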